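`CO[C:6](C)=[C:2]=O.FC(F)(F)[CH:4]=[O:5]`

C6-C4, C2-O5, C6-C2 and C4-O5: which of these bonds have to be made, and which have to give up a double bond, in `CO[C:6](C)=[C:2]=O.FC(F)(F)[CH:4]=[O:5]>>CO[C@@:6]1(C)[C:2](=O)[O:5][C@@H:4]1C(F)(F)F`?

As drawn, from left to right, this step is a [2+2] cycloaddition of a ketene with a carbonyl compound to a beta-lactone.

What reacts on the left? `CO[C:6](C)=[C:2]=O` is the ketene. Its central carbon, C2, is double-bonded to C6 and to an unlabelled oxygen atom, and C6 carries a methoxy group and a methyl group. `[O:5]=[CH:4]C(F)(F)F` is the carbonyl compound, trifluoroacetaldehyde. Its carbon, C4, carries one hydrogen and a trifluoromethyl group and is double-bonded to O5.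

What stands on the right? `CO[C@@]1(C)C(=O)O[C@@H]1C(F)(F)F` is the beta-lactone, one molecule made from the two. It holds a four-membered ring.

Which bonds are new? C6-C4 forms between the two carbons that carried the substituents. C2-O5 forms between the central ketene carbon and the oxygen of the carbonyl compound.

What becomes of the double bonds? C6-C2 drops to a single bond, and C4-O5 drops to a single bond.

Which atoms carry a drawn configuration on the product side? C6 and C4 are the two stereocentres, and C4 still carries its hydrogen.

A reaction energy is the difference between the separate, relaxed molecules of the two sides; the comparison is of electronic energies in the gas phase; only the level of the energy changes: the geometries are those of B3LYP-D3(BJ)/def2-SVP.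

At B3LYP-D3(BJ)/def2-SVP this step's reaction energy is -48.2 kcal/mol; at B3LYP-D3(BJ)/def2-TZVP it is -40.5 kcal/mol, a shift of +7.7 kcal/mol.

In this class, with 383 steps counted, the shift has its median at +6.3 kcal/mol; +5.4 kcal/mol to +7.4 kcal/mol holds eight of ten; among those counted, this step lies over that span.

For a further step of this class, its reaction energy at B3LYP-D3(BJ)/def2-SVP plus 6.3 kcal/mol stands for the one at B3LYP-D3(BJ)/def2-TZVP, usually to within 1.1 kcal/mol, that span's farthest reach from its median; the margin is on the shift between the two levels alone, not on how accurate either level is.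

Worked on this step, -48.2 kcal/mol plus 6.3 kcal/mol makes -41.9 kcal/mol, against -40.5 kcal/mol at B3LYP-D3(BJ)/def2-TZVP; 1.4 kcal/mol apart, outside the margin.

How often such an estimate holds was counted on some computed cases of the class; for further cases it may hold less often.

On the same geometries the more reliable ωB97M-V/def2-TZVP gives this step a reaction energy of -48.7 kcal/mol.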